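What does it take to build a new five-membered ring from two separate molecules? The step as drawn is `C[N-:2][N+:3]#[C:4]c1ccc(Cl)cc1.CN(C)[C:6]#[N:5]>>CN(C)[c:6]1[n:2](C)[n:3][c:4](-c2ccc(Cl)cc2)[n:5]1`. As drawn, from left to right, this step is a 1,3-dipolar cycloaddition of a nitrile imine to a cyano group. Partner A is `C[N-:2][N+:3]#[C:4]c1ccc(Cl)cc1`, which bears N2, N3 and C4, and partner B is `CN(C)[C:6]#[N:5]`, which bears N5 and C6. In partner A, N2 carries a methyl group and a formal negative charge, N3 carries a formal positive charge, and a triple bond joins N3 to C4, which bears the chlorophenyl ring. In partner B, a triple bond joins C6 to N5, and C6 bears the dimethylamino group. Two bonds form, C4-N5 and N2-C6, and the atoms N2, N3, C4, N5 and C6 make up the new ring. Bond orders are Wiberg bond orders in the IAO basis and charges are IAO charges, at B3LYP-D3(BJ)/def2-SVP. How far has each new bond come at the transition state? Where between the two ends of the path does that point lie? Which partner gives electrons, and what does it cost to bend each partner into shape?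

The optimised saddle point has lengths of 2.02 Å for C4-N5 and 2.63 Å for N2-C6 at the transition state. In the product ring the same two bonds come to C4-N5 measuring 1.37 Å at the product end of the path and N2-C6 measuring 1.37 Å. Along the path N2-C6 lags behind C4-N5. Bonding between the same atoms comes to C4-N5 with a bond order of 0.31 at the transition state and N2-C6 with a bond order of 0.11. The triple bonds of the partners appear as C4-N3 with a bond order of 1.99 and N5-C6 with a bond order of 2.50. On average the two forming bonds stand at 16% of their change in bond order, and this is an early transition state. The path has a single stage.

Which way does charge move? Partner B has given up 0.09 e of charge at the transition state, and partner A has taken up 0.09 e of charge at the transition state. Of the two frontier pairings, the gap from the HOMO of partner B to the LUMO of partner A at B3LYP-D3(BJ)/def2-SVP, 5.0 eV, is smaller than the gap from the HOMO of partner A to the LUMO of partner B at B3LYP-D3(BJ)/def2-SVP, 7.0 eV.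

How high is this point? Unless something else is named, an energy here is an electronic energy at ωB97M-V/def2-TZVP on geometries from B3LYP-D3(BJ)/def2-SVP in the gas phase and a barrier is counted from the complex of the two partners. Here the calculation gives a 13.3 kcal/mol barrier at ωB97M-V/def2-TZVP//B3LYP-D3(BJ)/def2-SVP in the gas phase, in electronic energy, above the complex of the two partners. What does bending each partner cost? The electronic distortion energy of partner B at B3LYP-D3(BJ)/def2-SVP in the gas phase, 2.4 kcal/mol, is smaller than that of partner A, 15.7 kcal/mol. Against this stands an electronic interaction energy of -16.5 kcal/mol between the two distorted partners at the transition state at B3LYP-D3(BJ)/def2-SVP in the gas phase. Where does the step end? The ring closes with a reaction energy of -86.7 kcal/mol at ωB97M-V/def2-TZVP//B3LYP-D3(BJ)/def2-SVP in the gas phase, in electronic energy, between the minima at the two ends of the path.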